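How much does the barrier of this step depend on the calculation behind it, and what do I allow for on a next step of its kind?

Let us take it slowly and start with the groups at the reacting atoms in `C[C:1](C)=[C:2]=O.CC(C)[CH:4]=[C:9]=O>>CC(C)[C@@H:4]1[C:2](=O)[C:1](C)(C)[C:9]1=O`. The step drawn here, read from left to right, is a [2+2] cycloaddition of two ketenes to a cyclobutane-1,3-dione.

One ketene has two methyl groups on C1 and no hydrogen there, and C1 is double-bonded to C2, which carries an oxygen. The other ketene has one hydrogen and an isopropyl group on C4, and C4 is double-bonded to C9, which carries the other oxygen. So each molecule brings an outer carbon with its substituents, C1 or C4, and a central carbon with its oxygen, C2 or C9.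

Now pair them crosswise, the outer carbon of each molecule with the central carbon of the other. C1-C9 forms, and C2-C4 forms. Inside each ketene, the carbon-carbon double bond gives way: C1-C2 drops to a single bond, and C4-C9 drops to a single bond. The two carbon-oxygen double bonds are drawn on both sides of the reaction, and every atom of both molecules stays in the one product.

What is new in the product is a four-membered ring of carbon atoms. Its atoms run C1, C2, C4, C9 in sequence, so C2 and C9, each now a ketone carbon bonded to two ring carbons, are linked through C1 on one side and through C4 on the other.

On geometries from B3LYP-D3(BJ)/def2-SVP throughout: electronic energies in the gas phase, with barriers from the separated molecules.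

This step's barrier reads 11.8 kcal/mol at B3LYP-D3(BJ)/def2-SVP and 15.0 kcal/mol at B3LYP-D3(BJ)/def2-TZVP, a move by +3.2 kcal/mol.

The class's own record, 99 steps computed alike: a median move of +3.0 kcal/mol, eight of ten from +1.7 kcal/mol to +4.0 kcal/mol: this step lies inside that span.

The barrier at B3LYP-D3(BJ)/def2-SVP with the class's median added came within 1.3 kcal/mol of the barrier at B3LYP-D3(BJ)/def2-TZVP in eight of ten or more of these steps: allow for as much on a next step of the class.

Held against this step: the sum, 14.8 kcal/mol, lies 0.2 kcal/mol from the barrier at B3LYP-D3(BJ)/def2-TZVP, 15.0 kcal/mol: inside the allowance.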